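Question: what happens, bond by bond, when two molecules of `CCC(C)=C=O` join to give `CC/C(C)=C1/OC(=O)[C@]1(C)CC`, and where along the path does the barrier stand?

Answer: at the reactant end of the path stand two molecules of one ketene, written with their labels as `CC[C:7](C)=[C:6]=O` and `CCC(C)=[C:1]=[O:4]`. Each molecule has a chain of three atoms joined by two double bonds: an outer carbon bearing a methyl and an ethyl group, a central carbon, and an oxygen. C7 is the outer carbon of one molecule and C6 its central carbon. C1 is the central carbon of the other molecule and O4 its oxygen.

The product, with the same labels, is `CC/C(C)=[C:1]1\[C@@:7](C)(CC)[C:6](=O)[O:4]1`. It holds a four-membered ring. The ring runs from C1 through C7 and C6 to O4 and back to C1. C1 keeps its double bond to the outer carbon of its own molecule, which still bears its methyl and ethyl groups. C6 keeps its double bond to its unlabelled oxygen. C7 now bears its methyl and ethyl groups and two ring bonds.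

Reading the two structures side by side, two bonds form: C7-C1 and C6-O4. C7-C6 drops to a single bond, and C1-O4 drops to a single bond. The step drawn here, read from left to right, is a [2+2] cycloaddition of two ketenes to a 4-alkylidene beta-lactone (the diketene type).

Three questions stay open. How high is the barrier? Where on the path does the transition state lie? And do C7-C1 and C6-O4 change together, or one after the other?

Throughout this answer, the level is B3LYP-D3(BJ)/def2-SVP in the gas phase and the energies are given in electronic energy, unless something else is named; a barrier is counted from the complex of the two partners. For the changing bonds, by bond order is meant the Wiberg bond order in the IAO basis, by charge the IAO charge.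

The quantities to watch are the two distances C7-C1 and C6-O4 and their bond orders. In the calculation, at 26% of the stretch of the path in which the bonds change the electronic energy at B3LYP-D3(BJ)/def2-SVP in the gas phase is 24.0 kcal/mol above the complex of the two partners, with C7-C1 at 2.10 Å (bond order 0.29), C6-O4 at 2.48 Å (0.05).

Now the transition state. The transition state comes at 38% of the stretch of the path in which the bonds change, and judged by how far the bond changes have come, the transition state is early. The climb to it comes out as a barrier of 27.1 kcal/mol in electronic energy above the complex of the two partners at B3LYP-D3(BJ)/def2-SVP in the gas phase. Beside it stands a barrier of 26.3 kcal/mol in electronic energy above the complex of the two partners at ωB97M-V/def2-TZVP//B3LYP-D3(BJ)/def2-SVP in the gas phase.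

What do the two new bonds look like at that saddle point? At 38% of the stretch of the path in which the bonds change the electronic energy at B3LYP-D3(BJ)/def2-SVP in the gas phase is 27.1 kcal/mol above the complex of the two partners, with C7-C1 at 1.87 Å (bond order 0.52), C6-O4 at 2.35 Å (0.12). At the transition state, C6-O4 is less advanced than C7-C1.

The remaining question concerns the sequence. Along the path C7-C1 changes before C6-O4. C7-C1 reaches half of its change at 37% of the stretch of the path in which the bonds change, and C6-O4 reaches half of its change at 66% of that stretch. As for the shape of the path, the path runs in one stage.

The next thing to look at is the ring, with C6-O4 as the bond that closes it. Then at 97% of the stretch of the path in which the bonds change the electronic energy at B3LYP-D3(BJ)/def2-SVP in the gas phase is 8.3 kcal/mol below the complex of the two partners, with C7-C1 at 1.53 Å (bond order 0.94), C6-O4 at 1.42 Å (0.93). The point at 97% of that stretch is not the path's end: its energy stands 21.2 kcal/mol above the minimum at the product end of the path. The calculation gives a -29.5 kcal/mol reaction energy in electronic energy between the minima at the two ends of the path at B3LYP-D3(BJ)/def2-SVP in the gas phase.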